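`[Cl:6][C:1][Cl:3].O=C1CCC[CH:2]=[C:9]1F`

The bonds to look for are C1-C2 and C1-C9, in this drawing: `[Cl:6][C:1][Cl:3].O=C1CCC[CH:2]=[C:9]1F>>O=C1CCC[C@@H:2]2[C@:1]([Cl:6])([Cl:3])[C@:9]12F`. As drawn, from left to right, this step is an addition of a singlet carbene to an alkene (cyclopropanation).

On the left stand two molecules. One is dichlorocarbene, a lone carbon, C1, that carries two chlorine atoms, Cl3 and Cl6, and has two bonds in all. The other is a six-membered ring ketone with one carbon-carbon double bond in the ring, C2-C9. C9 is bonded to the ketone carbon and carries a fluorine atom. C2 carries one hydrogen, and its other ring neighbour is a methylene group, one of three in a row that reach the ketone carbon. On the right stands a single bicyclic ketone. Two bonds form, C1-C2 and C1-C9, and C1 becomes the third corner of a three-membered ring with C2 and C9. Nothing breaks outright in the drawing; C2-C9 drops to a single bond, and that bond is now the edge shared by the three-membered ring and the six-membered ring. C1 now has four bonds, two to chlorine and two to ring carbons. C9 now bears fluorine, the ketone carbon, C1 and C2.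

Reaction energies are differences between the separate, relaxed molecules of the two sides; both levels are run on one set of geometries, from B3LYP-D3(BJ)/def2-SVP; the energies are electronic, in the gas phase. This step's reaction energy is -54.2 kcal/mol at B3LYP/def2-SVP and -61.4 kcal/mol at B3LYP-D3(BJ)/def2-SVP; that is a shift of -7.2 kcal/mol. For this class (134 counted steps), the median shift is -4.2 kcal/mol, with eight of ten between -7.1 kcal/mol and -3.4 kcal/mol; among those counted, this step lies under that span. As to a further step of the class, take 4.2 kcal/mol off its reaction energy at B3LYP/def2-SVP to estimate the one at B3LYP-D3(BJ)/def2-SVP, give or take 2.9 kcal/mol (how far the span above reaches from its median); the margin is on the shift between the two levels alone, not on how accurate either level is. For this step the rule yields -54.2 kcal/mol less 4.2 kcal/mol, that is -58.4 kcal/mol; the value computed at B3LYP-D3(BJ)/def2-SVP is -61.4 kcal/mol; the difference, 3.0 kcal/mol, is outside the margin.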